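Student: Looking only at the two drawn molecules, how high a barrier and what kind of transition state would one predict, and how does that compare with the calculation?

Tutor: Let us go through it the way a forecaster did who had the structures and nothing else. On seeing them, the forecaster thought of a ring closure in a single transition state. The forecaster judged the amide group to be only a mild acceptor. It thought the bromine was ambivalent, pulling through the sigma frame and giving back through its lone pairs. Neither molecule was thought to be strongly polarised, so an essentially neutral addition was expected. The forecaster reasoned that the unsubstituted end of the alkene would be the more electrophilic one and would be reached more readily. The new bond there should therefore come out as the shorter of the two. The forecaster argued that the carbon bearing the amide was less electrophilic and harder to reach, so that the bond to it should be noticeably longer. With both new bonds expected to be long against a finished single bond, the forecaster concluded that the saddle point would lie on the early side. For the barrier, the forecaster pictured an electronic cost plus an entropic penalty for joining two molecules.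

Now the structures themselves, with names for the pieces: partner A is `[CH2:4]=[CH:8][C:1](=[CH2:5])Br`, which bears C1, C4, C5 and C8, and partner B is `[CH2:3]=[CH:6]C(=O)NC`, which bears C3 and C6. The whole change is `Br[C:1]([CH:8]=[CH2:4])=[CH2:5].CNC(=O)[CH:6]=[CH2:3]>>CNC(=O)[C@@H:6]1[CH2:5][C:1](Br)=[CH:8][CH2:4][CH2:3]1`. Reading the drawing, C4-C3 forms and C5-C6 forms, and this closes a carbocycle of six atoms that carries the bromine on C1 and the methylamide group on C6. In the same drawing C4-C8 drops to a single bond, C1-C5 drops to a single bond, C3-C6 drops to a single bond, and C8-C1 rises to a double bond. The located saddle point is endo, with the amide carbonyl group s-cis to the reacting C3-C6 double bond, and the path runs in one stage.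

Start with the geometry, bond by bond. The optimised saddle point has C4-C3 measuring 2.15 Å at the transition state. The forecast of 2.16 Å for C4-C3 is 0.01 Å longer than the calculated value and counts as a hit. The other new bond ends on the carbon that bears the amide, and there the structure shows C5-C6 measuring 2.38 Å. On this second distance, the forecast of 2.42 Å for C5-C6 is 0.04 Å longer than the calculated value and counts as a hit. For reference, the finished ring has C4-C3 measuring 1.53 Å at the product end of the path and C5-C6 measuring 1.54 Å.

The next question is how far the bonding has come at that point. A word on definitions is needed here: by bond order is meant the Wiberg bond order in the IAO basis, by charge the IAO charge, at B3LYP-D3(BJ)/def2-SVP. By that count, C4-C3 has made 40% of its change in bond order at the transition state, and C5-C6 has made 29% of its change in bond order. Averaged, the two forming bonds have made 35% of their change in bond order on average. As to where on the path the saddle point sits, the blind forecast that the transition state would be early holds: the saddle point is early. The charge that passes between the two molecules can be read in the same analysis: partner A has given up 0.04 e of charge at the transition state, and partner B has taken up 0.04 e of charge at the transition state.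

That leaves the energies, and they need a convention: the level is ωB97M-V/def2-TZVP//B3LYP-D3(BJ)/def2-SVP in the gas phase and the energies are given in free energy (harmonic, 1 atm), unless something else is named; a barrier is counted from the separated molecules. The ring closure comes with a -29.7 kcal/mol reaction energy in free energy (harmonic, 1 atm) between the separate, relaxed molecules of the two sides at ωB97M-V/def2-TZVP//B3LYP-D3(BJ)/def2-SVP in the gas phase. Other functionals on the same geometries give an idea of the spread, for instance a barrier of 25.8 kcal/mol in free energy (harmonic, 1 atm) above the separated molecules at B3LYP-D3(BJ)/def2-SVP in the gas phase. Another one yields a barrier of 32.0 kcal/mol in free energy (harmonic, 1 atm) above the separated molecules at M06-2X/def2-TZVP//B3LYP-D3(BJ)/def2-SVP in the gas phase. The value that answers your question is a barrier of 32.8 kcal/mol in free energy (harmonic, 1 atm) above the separated molecules at ωB97M-V/def2-TZVP//B3LYP-D3(BJ)/def2-SVP in the gas phase. Set against it, the blind forecast of 29.0 kcal/mol for the barrier in free energy (harmonic, 1 atm) above the separated molecules at ωB97M-V/def2-TZVP//B3LYP-D3(BJ)/def2-SVP in the gas phase lies 3.8 kcal/mol under the calculated value.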